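How high is the barrier for `F[C@H:3]([CH:5]=[CH2:1])[CH2:9][C:4](Cl)=[CH2:8]>>F/[CH:3]=[CH:5]\[CH2:1][CH2:8][C:4](Cl)=[CH2:9]`, and what number does each level of theory put on it?

Start with the bonds that have to be made and broken: C1-C8 forms and C3-C9 breaks. Look at where those atoms sit. In the reactant, C1 and C8 are the methylene ends of the two double bonds, so the new bond joins end to end. C3 carries the fluorine, C4 carries the chlorine, and C9 is the methylene group between them. The two double bonds cannot stay where they are. C1-C5 drops to a single bond and C5-C3 rises to a double bond, which leaves the fluorine on a double-bonded carbon. Likewise, C4-C8 drops to a single bond and C9-C4 rises to a double bond, which makes C9 the new methylene end while the chlorine stays on C4. As drawn, from left to right, this step is a Cope rearrangement.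

The saddle point and the minima on both sides of it were optimised at B3LYP-D3(BJ)/def2-SVP, and every other level in this answer is a single point on those geometries. In the optimised saddle point, C1, C5, C3, C9, C4 and C8 form a ring of six atoms, in a chair.

That leaves three open questions. How high does the saddle point stand above the reactant? What energy separates reactant and product? How far apart are the barriers from level to level?

The level is B3LYP-D3(BJ)/def2-SVP in the gas phase, the energies are given in electronic energy and a barrier is counted from the reactant at its lowest located minimum, unless something else is named. For the geometry's own level, the step has a barrier of 34.0 kcal/mol in electronic energy above the reactant at its lowest located minimum at B3LYP-D3(BJ)/def2-SVP in the gas phase. Among the single points, the calculation first brings a barrier of 36.2 kcal/mol in electronic energy above the reactant at its lowest located minimum at M06-2X/6-311+G(d,p)//B3LYP-D3(BJ)/def2-SVP in the gas phase. The remaining single point comes out with a barrier of 36.8 kcal/mol in electronic energy above the reactant at its lowest located minimum at M06-2X/def2-TZVP//B3LYP-D3(BJ)/def2-SVP in the gas phase.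

Next, set the reactant against the product. The geometry's own level has a reaction energy that comes to -0.7 kcal/mol in electronic energy between the reactant and the product, each at its lowest located minimum at B3LYP-D3(BJ)/def2-SVP in the gas phase. The first single point brings a reaction energy that comes to 0.2 kcal/mol in electronic energy between the reactant and the product, each at its lowest located minimum at M06-2X/6-311+G(d,p)//B3LYP-D3(BJ)/def2-SVP in the gas phase. The remaining single point comes with a reaction energy that comes to -0.1 kcal/mol in electronic energy between the reactant and the product, each at its lowest located minimum at M06-2X/def2-TZVP//B3LYP-D3(BJ)/def2-SVP in the gas phase.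

Last comes the distance between the barriers, taken in the same order of levels. With B3LYP-D3(BJ)/def2-SVP as the reference, M06-2X/6-311+G(d,p)//B3LYP-D3(BJ)/def2-SVP gives a barrier, counted from the reactant at its lowest located minimum, that is 2.2 kcal/mol higher, in electronic energy in the gas phase. For the remaining single point, with B3LYP-D3(BJ)/def2-SVP as the reference, M06-2X/def2-TZVP//B3LYP-D3(BJ)/def2-SVP gives a barrier, counted from the reactant at its lowest located minimum, that is 2.8 kcal/mol higher, in electronic energy in the gas phase.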